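At the reactant end of the path, before any bond has started to change, there is a single open chain: `CC(C)C/[N:5]=[CH:4]/[CH:2]=[N+:3]=[N-:6]`. Read from the left, it begins with an isobutyl group. The methylene carbon of that group is attached to N5 and is joined on its other side to a carbon bearing two methyl groups. N5 is the nitrogen of an imine, joined by a double bond to C4. C4 carries one hydrogen and is joined by a single bond to C2. C2 also carries one hydrogen, and it is the carbon of a diazo group, with N3 next to it and N6 at the terminus. As drawn, N3 bears the formal positive charge and N6 the formal negative charge, and the molecule as a whole is neutral. N5 and N6 stand at the two ends of a stretch of five atoms: N5, C4, C2, N3, N6. In the drawing of the reactant these two ends are separate.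

The step as drawn runs `CC(C)C/[N:5]=[CH:4]/[CH:2]=[N+:3]=[N-:6]>>CC(C)C[n:5]1[cH:4][cH:2][n:3][n:6]1`.

The step drawn here, read from left to right, is a ring closure of an alpha-diazoimine to a 1,2,3-triazole.

One bond forms as drawn, N5-N6, and it joins the two ends of the stretch, so a ring closes. The drawing marks no bond as broken: each atom of the chain stays attached to the neighbours it had. The product, `CC(C)C[n:5]1[cH:4][cH:2][n:3][n:6]1`, has a ring of five atoms, with N5, C4, C2, N3 and N6 in that order around it and N6 bonded back to N5. Drawn with alternating single and double bonds, this ring has N5-C4 and C2-N3 each dropping to a single bond and C4-C2 rising to a double bond. The product is drawn with no formal charges. As for what the chain bears, the isobutyl group stays on N5 throughout and is the one substituent beyond hydrogen in the molecule. C4 and C2 keep their hydrogens and become the two ring carbons, while N3 and N6 carry no substituent at either end of the path. The path between these two structures passes through one saddle point, and it is followed from there down to the reactant and to the product.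

A bond's progress is the share made of its change in Wiberg bond order from end to end of the path; the energies, electronic, in the gas phase, at B3LYP-D3(BJ)/def2-SVP, count from the minimum at the reactant end of the path. The barrier comes to 7.5 kcal/mol, the reaction energy to -22.9 kcal/mol. The saddle point has N5-N6 at 2.28 Å (bond order 0.32). There the forming bond has come 21% of its way; in its class, 88 steps computed alike, the median is 20% and eight of ten lie between 16% and 23%: this step lies inside that span. Of these steps the half with a reaction energy of -20.4 kcal/mol or under has its saddle points at a median of 19%, the other half at 22%: in this class the bonds have come less far at the saddle points of the more downhill steps; this step is of the more downhill half. Three classes computed alike, in the order of their median reaction energies, each with that median and with the median of how far the bonds have come at its saddle points: a reduction of a carbonyl group by a borane (hydride from boron to carbon), 156 steps: -41.2 kcal/mol, 31%; this step's class, 88 steps: -20.4 kcal/mol, 20%; a 1,3-shift of a silyl group from nitrogen to oxygen, 162 steps: +4.6 kcal/mol, 52%. Within 4 points of the median of this step's class: there lie eight of ten or more of its steps, and so much a next step of the class has to allow for; less far the more downhill that next step is.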